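The bonds to be made and broken can be read from the drawn reaction, `CCC(C)(C)[C:2]#[CH:3].C[B:6](C)[Cl:8]>>CCC(C)(C)/[C:2](=[CH:3]/[Cl:8])[B:6](C)C`: C2-B6 and C3-Cl8 form, and B6-Cl8 breaks. C2 and C3 are joined by a triple bond on the left and by a double bond on the right. C2 keeps the carbon that bears the ethyl group and two methyl groups, and C3 keeps its hydrogen. B6 keeps its two methyl groups and exchanges Cl8 for C2 as a partner, while Cl8 ends up on C3. As drawn, from left to right, this step is a haloboration of an alkyne, boron and the halogen adding to one side over four centres.

The saddle point and the minima on both sides were optimised at B3LYP-D3(BJ)/def2-SVP in the gas phase. The other four levels, B3LYP/6-31G(d), M06-2X/def2-TZVP, PBE0-D3(BJ)/def2-TZVP and ωB97X-D/6-311+G(d,p), are single points on those geometries. How high is the barrier at the level of the geometries? What does each single-point level do to it? And what reaction energy belongs to each level? What follows is electronic energy at B3LYP-D3(BJ)/def2-SVP in the gas phase, with each barrier counted from the separated molecules, wherever nothing else is named.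

The shifts come first, level by level, each counted from the geometry's own level. For the first single point, in electronic energy in the gas phase, the change from B3LYP-D3(BJ)/def2-SVP to B3LYP/6-31G(d)//B3LYP-D3(BJ)/def2-SVP raises the barrier, counted from the separated molecules, by 8.6 kcal/mol. Next in line, in electronic energy in the gas phase, the change from B3LYP-D3(BJ)/def2-SVP to M06-2X/def2-TZVP//B3LYP-D3(BJ)/def2-SVP raises the barrier, counted from the separated molecules, by 4.5 kcal/mol. With the third single point, in electronic energy in the gas phase, the change from B3LYP-D3(BJ)/def2-SVP to PBE0-D3(BJ)/def2-TZVP//B3LYP-D3(BJ)/def2-SVP moves the barrier, counted from the separated molecules, by 0.4 kcal/mol: the two values count as about the same. For the fourth, in electronic energy in the gas phase, the change from B3LYP-D3(BJ)/def2-SVP to ωB97X-D/6-311+G(d,p)//B3LYP-D3(BJ)/def2-SVP raises the barrier, counted from the separated molecules, by 3.0 kcal/mol.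

Now the barriers themselves, in the same order of levels, with the geometry's own level at the head of the list. On the geometries optimised at B3LYP-D3(BJ)/def2-SVP, the saddle point's and those of the minima on both sides, the barrier in electronic energy above the separated molecules in the gas phase comes to 17.5 kcal/mol at B3LYP-D3(BJ)/def2-SVP, 26.1 kcal/mol at B3LYP/6-31G(d), 22.0 kcal/mol at M06-2X/def2-TZVP, 17.1 kcal/mol at PBE0-D3(BJ)/def2-TZVP and 20.5 kcal/mol at ωB97X-D/6-311+G(d,p).

The remaining question concerns the two ends of the step, the separated reactants and the separated product. For the drawn step, the geometry's own level yields a -10.4 kcal/mol reaction energy between the separate, relaxed molecules of the two sides, in electronic energy at B3LYP-D3(BJ)/def2-SVP in the gas phase. Next stands a -2.5 kcal/mol reaction energy between the separate, relaxed molecules of the two sides, in electronic energy at B3LYP/6-31G(d)//B3LYP-D3(BJ)/def2-SVP in the gas phase. Then comes a -6.1 kcal/mol reaction energy between the separate, relaxed molecules of the two sides, in electronic energy at M06-2X/def2-TZVP//B3LYP-D3(BJ)/def2-SVP in the gas phase. The third single point brings a -11.3 kcal/mol reaction energy between the separate, relaxed molecules of the two sides, in electronic energy at PBE0-D3(BJ)/def2-TZVP//B3LYP-D3(BJ)/def2-SVP in the gas phase. The fourth closes the list with a -8.6 kcal/mol reaction energy between the separate, relaxed molecules of the two sides, in electronic energy at ωB97X-D/6-311+G(d,p)//B3LYP-D3(BJ)/def2-SVP in the gas phase.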